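Start at the reactant end of the path, where every bond still stands as drawn in the two starting molecules: `C/[N+:7]([O-:3])=[CH:5]/C1CC1.CO[C:2]#[C:9]C>>CO[C:2]1=[C:9](C)[C@H:5](C2CC2)[N:7](C)[O:3]1`. On the left is the nitrone. N7 carries a methyl group and the positive charge, O3 sits on N7 with the negative charge, and C5 is double-bonded to N7 and bears a hydrogen and a cyclopropyl ring. On the right is the alkyne, with a methoxy group on C2, a methyl group on C9, and the triple bond C9-C2 between them.

The step drawn here, read from left to right, is a 1,3-dipolar cycloaddition of a nitrone to an alkyne.

Reading the drawing as I read any scheme, I count two bonds that form: C5-C9 and O3-C2. The carbon that bears the methoxy group ends up on oxygen, and the carbon that bears the methyl group ends up on carbon. On the alkyne side, C2 and C9 each gain one new neighbour. The new ring in the drawn product has five members: O3, C2, C9, C5 and N7. O3 stays bonded to N7 in that ring. C5-N7 drops to a single bond, and C9-C2 is a double bond. Both formal charges are gone from the drawing, and C5 has become a stereocentre with four different neighbours: hydrogen, the cyclopropyl ring, N7 and C9. The methoxy group stays on C2, and the methyl groups stay on C9 and N7. The cyclopropyl ring comes through untouched in the drawing.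

Now for the calculation. Unless something else is named, an energy here is an electronic energy at B3LYP-D3(BJ)/def2-SVP in the gas phase and a barrier is counted from the complex of the two partners. Bond orders are Wiberg bond orders in the IAO basis and charges are IAO charges.

Where does the transition state lie? 34% of the stretch of the path in which the bonds change lies before the transition state. The atoms to look at there are C5, C9, O3 and C2: 34% of the way along the stretch of the path in which the bonds change, the electronic energy at B3LYP-D3(BJ)/def2-SVP in the gas phase lies 18.8 kcal/mol above the complex of the two partners; C5-C9 measures 2.21 Å (bond order 0.31), O3-C2 measures 2.23 Å (0.25).

How high is that climb? The calculation gives a barrier that comes to 18.8 kcal/mol above the complex of the two partners, in electronic energy at B3LYP-D3(BJ)/def2-SVP in the gas phase, alongside a barrier that comes to 21.1 kcal/mol above the complex of the two partners, in electronic energy at ωB97M-V/def2-TZVP//B3LYP-D3(BJ)/def2-SVP in the gas phase.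

How far have the two forming bonds come at that point? Early or late is judged here by the bond orders: on average the two forming bonds have come 28% of their way at the transition state (early under 40%, late over 60%), which makes it early; the place on the way, in per cent of the stretch, is a second measure.

The path has a single stage.

Look once more at the pairs C5 with C9 and O3 with C2: 98% of the way along the stretch of the path in which the bonds change, the electronic energy at B3LYP-D3(BJ)/def2-SVP in the gas phase lies 33.6 kcal/mol below the complex of the two partners; C5-C9 measures 1.55 Å (bond order 0.95), O3-C2 measures 1.46 Å (0.94). The point at 98% of that stretch is not the path's end: its energy stands 11.7 kcal/mol above the minimum at the product end of the path. The step as a whole comes out with a reaction energy that comes to -45.3 kcal/mol between the minima at the two ends of the path, in electronic energy at B3LYP-D3(BJ)/def2-SVP in the gas phase.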